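`[H]/[N:8]=[CH:9]\N.C[CH2:7][C:1](C)(O)[OH:6]`

The ring in which the bonds change counts six atoms at the saddle point, C9, C7, C1, O6, H6 and N8, drawn from the two molecules of `[H]/[N:8]=[CH:9]\N.C[CH2:7][C:1](C)(O)[OH:6]>>C[C:1](O)=[O:6].C[CH2:7][CH:9](N)[NH2:8]`. A class here gathers steps in which the same bonds change; in this step a carbon-carbon bond forms, a hydrogen-nitrogen bond forms, a carbon-carbon bond breaks, a hydrogen-oxygen bond breaks, a carbon-oxygen single bond becomes a double bond and a carbon-nitrogen double bond becomes a single bond; its fellow members are steps that start from two molecules, from a public data set, recomputed here. Of a structure only the changing bonds, and which of them have an atom in common, decide on membership; 10 non-hydrogen atoms is the largest member's size. One molecule is formamidine, `[H]/[N:8]=[CH:9]\N`. Its C9 carries a hydrogen and an amino group and stands in a double bond to N8, which carries one hydrogen. The other molecule, `C[CH2:7][C:1](C)(O)[OH:6]`, is a diol: C1 bears two hydroxyl groups, a methyl group and an ethyl group, attached through its methylene carbon C7. O6 is the oxygen of one of those hydroxyl groups, and H6 is the hydrogen on it. Between the two molecules, C7-C1 breaks and C9-C7 forms. On the other side of the ring, H6-O6 breaks and N8-H6 forms. C1-O6 rises to a double bond, and C9-N8 drops to a single bond. The products are acetic acid, `C[C:1](=[O:6])O`, where C1 now bears the methyl group, a hydroxyl group and the double-bonded O6, and the diamine `C[CH2:7][CH:9](N)[NH2:8]`, where C9 now bears the ethyl group, a hydrogen and two amino groups, one of them built on N8 with its two hydrogens. Measured from the separated molecules, the two barriers share one level, B3LYP-D3(BJ)/def2-SVP, which also gave geometries and harmonic frequencies; each gas counts as ideal, 1 atm, 298.15 K; in this class two molecules meet at the saddle point. Zero-point energy, thermal enthalpy and entropy all change on the way up; the first two changes, and minus the temperature times the third, make the electronic barrier a free energy of activation. This step's barrier goes from 46.3 kcal/mol in electronic energy to 57.3 kcal/mol in free energy: by +11.0 kcal/mol. The entropy term alone comes to +12.2 kcal/mol: at the saddle point two molecules move as one unit, and free motion has turned into vibration. In the 129 steps counted for this class the median correction is +11.1 kcal/mol, four in five from +9.9 kcal/mol to +12.4 kcal/mol; this step's correction lies inside that range. With only the electronic barrier of a further step in hand: add 11.1 kcal/mol, keep 1.3 kcal/mol as margin; at least four of five counted steps lay inside. Applied here the rule yields 57.4 kcal/mol, the calculation 57.3 kcal/mol; that leaves 0.1 kcal/mol, which is inside the margin. On the same geometries the more reliable ωB97M-V/def2-TZVP gives this step an electronic barrier of 58.4 kcal/mol.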